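In `[H]/N=C\[C@H:7]1[C-:3](C)[N+:5]1=[CH2:1]>>[H]/N=C\[CH:7]=[C:3](/C)[N:5]=[CH2:1]`, what becomes of the bonds C7-N5 and C3-C7?

A class here gathers steps in which the same bonds change; in this step a carbon-nitrogen bond breaks and a carbon-carbon single bond becomes a double bond; its fellow members are steps that start from one molecule, from a public data set, recomputed here. The class takes in which changing bonds share an atom and leaves out all else in a structure; in size the members go up to 10 non-hydrogen atoms.

The bond to break is C7-N5, and C3-C7 rises to a double bond. The reactant is a three-membered ring of C7, C3 and N5, two carbons and one nitrogen. C3 carries the methyl group and a formal negative charge, and it has no hydrogen. N5 carries a formal positive charge and, outside the ring, a double bond to C1, a methylene end. The two formal charges stand on neighbouring ring atoms, and the molecule as a whole is neutral. C7 is the stereocentre as drawn: it carries one hydrogen and a side chain of one carbon doubly bonded to a nitrogen that bears a hydrogen. The product is an open chain with no ring and no formal charges. What is new in it is the double bond between C7 and C3: C7 now bears its hydrogen and the side chain, C3 bears its methyl group and N5, and N5 has only C3 and C1 as neighbours.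

The two barriers are taken from the minimum at the reactant end of the path; one level serves throughout, B3LYP-D3(BJ)/def2-SVP in the gas phase, for geometries and harmonic frequencies too; in this class one molecule passes through the saddle point. A barrier with zero-point energy is the electronic barrier plus the change in the energy that vibrations retain at absolute zero. -1.3 kcal/mol: that is the correction of this step, whose barrier is 8.5 kcal/mol in electronic energy and 7.2 kcal/mol with zero-point energy. -1.1 kcal/mol is the median correction over 74 of the class's steps, and -1.4 kcal/mol to -0.7 kcal/mol holds four in five of them; the step told here lies inside that range. With only the electronic barrier of a further step in hand: take off 1.1 kcal/mol, keep 0.4 kcal/mol as margin; at least four of five counted steps lay inside. What the median correction gives here, 7.4 kcal/mol, misses the computed 7.2 kcal/mol by 0.2 kcal/mol: inside the margin.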